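As drawn, `[O:2]=[C:9]=[CH2:5]` carries a terminal methylene carbon, C5, joined to a central carbon, C9, which in turn bears the oxygen O2. Its partner `O=[C:1](O)[NH2:4]` has a carbonyl carbon, C1, that holds three heteroatom neighbours: a carbonyl oxygen, a hydroxyl group and the amino nitrogen N4. In the product `O=[C:1](O)[CH2:5][C:9](=[O:2])[NH2:4]` the methylene carbon stands between the two carbonyl carbons, the carboxylic acid group remains on C1, and the amino group has moved to C9, where it is part of a primary amide.

The bookkeeping can be read directly from these structures. C5-C1 forms and C9-N4 forms, while C1-N4 breaks; C5-C9, drawn double in the reactant, drops to a single bond. The net result is the insertion of the two carbon atoms C5 and C9 into the bond that joined the carboxyl carbon to nitrogen. At the saddle point the four reacting atoms C1, N4, C9 and C5 form a ring of four atoms.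

The stationary points of this step were optimised at B3LYP-D3(BJ)/def2-SVP in the gas phase; all further treatments are single points on those geometries. Two questions are open for this case. How high is the barrier for an exchange of bonds within such a four-atom ring? And by how much does that number move when the energy is evaluated anew on the same set of geometries?

A convention is needed before any value is quoted: what follows is electronic energy at B3LYP-D3(BJ)/def2-SVP in the gas phase wherever nothing else is named, with each barrier counted from the separated molecules. With the geometry's own treatment the calculation gives a 38.4 kcal/mol barrier in electronic energy above the separated molecules at B3LYP-D3(BJ)/def2-SVP in the gas phase. With the dispersion term left out, the calculation gives a 43.0 kcal/mol barrier in electronic energy above the separated molecules at B3LYP/def2-SVP//B3LYP-D3(BJ)/def2-SVP in the gas phase. The next single point yields a 42.6 kcal/mol barrier in electronic energy above the separated molecules at M06-2X/def2-TZVP//B3LYP-D3(BJ)/def2-SVP in the gas phase. The remaining single point yields a 42.3 kcal/mol barrier in electronic energy above the separated molecules at ωB97M-V/def2-TZVP//B3LYP-D3(BJ)/def2-SVP in the gas phase.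

The shifts can then be taken in the same sequence. As for the dispersion contribution, at B3LYP-D3(BJ)/def2-SVP, in electronic energy, the D3(BJ) dispersion term lowers the barrier, counted from the separated molecules, by 4.6 kcal/mol. Set against B3LYP-D3(BJ)/def2-SVP, M06-2X/def2-TZVP//B3LYP-D3(BJ)/def2-SVP raises the barrier, counted from the separated molecules, by 4.2 kcal/mol, both in electronic energy in the gas phase. Set against B3LYP-D3(BJ)/def2-SVP, ωB97M-V/def2-TZVP//B3LYP-D3(BJ)/def2-SVP raises the barrier, counted from the separated molecules, by 3.9 kcal/mol, both in electronic energy in the gas phase.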